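`CS[CH:6]=[C:1]=O.COC(=O)OC[CH:4]=[O:5]`

What did the forecaster have in hand? Two drawn molecules, the list of bonds that change, and the question asked. Energies, distances and charges lay beyond its sight. On the page, C6 carries a methylthio group and stands doubly bonded to C1, and C1 is doubly bonded to an oxygen of its own. Partner A is `CS[CH:6]=[C:1]=O`, which bears C1 and C6, and partner B is `COC(=O)OC[CH:4]=[O:5]`, which bears C4 and O5. C4 is the aldehyde carbon, doubly bonded to O5, and it is joined to a methylene that carries a methyl carbonate. C6-C4 and C1-O5 are the new bonds. The product as drawn holds a four-membered ring with one oxygen in it.

The forecaster reasoned that C1 would be strongly electrophilic, and it thought the lone pair of O5 would be the natural nucleophile. It reasoned that C6 would be a fair nucleophile toward C4. The forecaster pictured C1-O5 as well advanced at the saddle point and C6-C4 as still long. The forecaster concluded that the saddle point would be central overall, early on the carbon-carbon side and advanced on the carbon-oxygen side. It reasoned that no added acid would help the attack of O5. It expected the methylthio group to make that attack somewhat harder, which would add to the barrier.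

Four things have to be known now: two lengths, the position of the saddle point, and the height of the climb. Begin with the carbon-carbon contact: how long is it at the saddle point? The optimised structure has C6-C4 measuring 2.47 Å at the transition state. The forecast of 2.45 Å for C6-C4 is 0.02 Å shorter than the calculated value and counts as a hit. And the contact between O5 and C1? Here the calculation has C1-O5 measuring 1.69 Å. The forecast of 1.90 Å for C1-O5 is 0.21 Å longer than the calculated value. A length needs its end point, and the product supplies C6-C4 measuring 1.55 Å at the product end of the path and C1-O5 measuring 1.37 Å.

Distances leave open how much bonding has developed, and that calls for a second measure. The bond orders are of Wiberg's kind, in the IAO basis and the charges are IAO charges, at B3LYP-D3(BJ)/def2-SVP. For the forming pair, the saddle point carries a bond order of 0.24 for C6-C4 at the transition state and a bond order of 0.52 for C1-O5. What of the two bonds drawn double in the reactants, C6-C1 and C4-O5? They stand at a bond order of 1.36 for C6-C1 at the transition state and a bond order of 1.44 for C4-O5. Scaled against the whole change, C6-C4 stands at 25% of its change in bond order, and C1-O5 stands at 50% of its change in bond order. Where does that place the saddle point on the path? The two forming bonds have made 37% of their change in bond order on average. The blind forecast that the transition state would be central does not hold: the saddle point is early. Is there any intermediate stop to reckon with? Along the path the bonds change in one stage.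

Which way has charge moved by this point? Partner A has taken up 0.05 e of charge at the transition state, and partner B has given up 0.05 e of charge at the transition state. What of the frontier orbitals? The gap from the HOMO of partner B to the LUMO of partner A at B3LYP-D3(BJ)/def2-SVP, 6.0 eV, is larger than the gap from the HOMO of partner A to the LUMO of partner B at B3LYP-D3(BJ)/def2-SVP, 5.5 eV.

That leaves the energy, and a convention has to be fixed before any figure can mean something. Unless something else is named, an energy here is an electronic energy at ωB97M-V/def2-TZVP on geometries from B3LYP-D3(BJ)/def2-SVP in the gas phase, and a barrier is counted from the separated molecules. How much does the whole step deliver? It comes with a reaction energy in electronic energy between the separate, relaxed molecules of the two sides at ωB97M-V/def2-TZVP//B3LYP-D3(BJ)/def2-SVP in the gas phase that comes to -33.4 kcal/mol. How is the cost of reaching the saddle point shared between the partners? The 23.1 kcal/mol of electronic energy to distort partner A, the 5.0 kcal/mol of electronic energy to distort partner B and the electronic interaction energy of -13.4 kcal/mol between them add up to the barrier of 14.7 kcal/mol in electronic energy above the separated molecules at B3LYP-D3(BJ)/def2-SVP in the gas phase. And the full climb? The calculation arrives at a barrier in electronic energy above the separated molecules at ωB97M-V/def2-TZVP//B3LYP-D3(BJ)/def2-SVP in the gas phase that comes to 22.6 kcal/mol. The blind forecast of 33.0 kcal/mol for the barrier in electronic energy above the separated molecules at ωB97M-V/def2-TZVP//B3LYP-D3(BJ)/def2-SVP in the gas phase lies 10.4 kcal/mol over the calculated value.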